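`CC[N+:9](=[CH2:4])[O-:1].N#C[C:8](C#N)=[CH2:5]`

Let us start with what stands on the reacting atoms as drawn. C8 carries two cyano groups, C5 and C4 are bare methylene ends, O1 carries the negative formal charge, and N9 carries the positive one. Beside C4 and O1, N9 bears the group we vary: ethyl in one member, allyl in the other. The ethyl member is `CC[N+:9](=[CH2:4])[O-:1].N#C[C:8](C#N)=[CH2:5]>>CC[N:9]1[CH2:4][C:8](C#N)(C#N)[CH2:5][O:1]1`, and the allyl member is `C=CC[N+:9](=[CH2:4])[O-:1].N#C[C:8](C#N)=[CH2:5]>>C=CC[N:9]1[CH2:4][C:8](C#N)(C#N)[CH2:5][O:1]1`. C4-C8 and O1-C5 form, and a ring of five atoms closes. C4-N9 drops to a single bond, and so does C8-C5. N9 gains no new bond, but it is joined directly to C4 and to O1, and each of those atoms gains one. The allyl group keeps its double bond beyond a saturated carbon, and the ethyl group has no double bond at all.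

What should that change do? The forecaster reasoned that the vinyl part of the allyl group would pull a little electron density through that saturated carbon. The forecaster judged that this would leave the allyl group a slightly weaker donor than the ethyl group. It reasoned that the allyl nitrone would then be marginally less nucleophilic at C4 and O1. The forecaster assumed that a small stabilising contact of the allyl double bond might partly cancel that effect. The forecaster concluded that the two barriers would be about the same, and that any gap would be slight.

What follows is electronic energy at ωB97M-V/def2-TZVP on geometries from B3LYP-D3(BJ)/def2-SVP in the gas phase wherever nothing else is named, with each barrier counted from the separated molecules. The blind forecast that the two barriers would come out about the same does not hold: the barrier in electronic energy above the separated molecules at ωB97M-V/def2-TZVP//B3LYP-D3(BJ)/def2-SVP in the gas phase for the allyl member, -3.1 kcal/mol, is lower than that for the ethyl member, -1.8 kcal/mol. On the size of the gap, the blind forecast of 0.4 kcal/mol for the gap between the two barriers in electronic energy above the separated molecules at ωB97M-V/def2-TZVP//B3LYP-D3(BJ)/def2-SVP in the gas phase came out 0.9 kcal/mol too small. In the calculation, the barrier in electronic energy above the separated molecules at ωB97M-V/def2-TZVP//B3LYP-D3(BJ)/def2-SVP in the gas phase of the allyl member lies 1.3 kcal/mol below that of the ethyl member.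

Now we take each transition state in turn, with the reacting atoms in a ring of five atoms in both members. Bond orders are Wiberg bond orders in the IAO basis, at B3LYP-D3(BJ)/def2-SVP. The varied group stands on N9, and N9 is joined to C4 and to O1. The bonds to ask about are therefore C4-C8 and O1-C5. How do they stand in the ethyl member? At the transition state of the ethyl member, O1-C5 is further along than C4-C8. And in the allyl member? There, at the transition state of the allyl member, C4-C8 is less advanced than O1-C5. Setting the two members side by side, we find that the two members are about the same in the mean share of their change in bond order that the two forming bonds have made, the share of its change in bond order that C4-C8 has made, the share of its change in bond order that O1-C5 has made and the synchronicity, all at the transition state.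

Where on the path does each transition state stand? Here the transition state is central in both members. Where does the step end? For the products, the reaction energy in electronic energy between the separate, relaxed molecules of the two sides at ωB97M-V/def2-TZVP//B3LYP-D3(BJ)/def2-SVP in the gas phase for the ethyl member, -31.8 kcal/mol, and that for the allyl member, -32.7 kcal/mol, are about the same. Back at the barriers, on the geometries' own footing, the barrier in electronic energy above the separated molecules at B3LYP-D3(BJ)/def2-SVP in the gas phase for the allyl member, -6.2 kcal/mol, is lower than that for the ethyl member, -4.3 kcal/mol.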